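In `COC(OC)[C:4](C)=[O+:9][BH3-:8]>>COC(OC)[C@@H:4](C)[O:9][BH2:8]`, the reacting carbon C4 carries a methyl group and a dimethoxymethyl group, and its third neighbour is O9, the carbonyl oxygen. As drawn, from left to right, this step is a hydride shift from boron to carbon in the Lewis adduct of a borane and a carbonyl compound. The reactant `[BH3-:8][O+:9]=[C:4](C)C(OC)OC` is a neutral molecule drawn with two formal charges: a positive charge on O9 and a negative charge on B8. C4 is joined to O9 by a double bond and bears no hydrogen. O9 has a further bond, to B8. B8 bears three hydrogens, and H8 is the one among them that moves. Along the drawn chain, H8 stands three bonds from C4: H8 to B8, B8 to O9, and O9 to C4. The carbon next to C4 bears one hydrogen and two methoxy groups; neither these groups nor the methyl group take part in any changing bond. At the hydrogen, the B8-H8 bond breaks and the H8-C4 bond forms, in the same step. The C4-O9 bond drops to a single bond. The B8-O9 bond is drawn single on both sides of the arrow. In the product `[BH2:8][O:9][C@H:4](C)C(OC)OC`, the new bond is H8-C4, and C4 is a stereocentre as drawn, bearing the former H8, O9, the methyl group and the dimethoxymethyl group. O9 now links C4 and B8 as a neutral oxygen with two bonds, and B8 is a neutral boron that keeps two hydrogens. Both formal charges are gone. Counted from the reactant at its lowest located minimum; in this class one molecule passes through the saddle point; all at B3LYP-D3(BJ)/def2-SVP in the gas phase, the geometries and harmonic frequencies too. Zero-point energy is what a molecule's vibrations keep at absolute zero; a barrier takes in its change from starting point to saddle point. In electronic energy 14.8 kcal/mol, with zero-point energy 13.9 kcal/mol: this reaction's correction comes to -0.9 kcal/mol. Over 177 counted reactions of the class: a median of -0.9 kcal/mol, -1.2 kcal/mol to -0.7 kcal/mol for four in five. Taking 0.9 kcal/mol off the electronic barrier of each of these reactions gave the one with zero-point energy to within 0.3 kcal/mol in at least four cases in five: the margin to keep. 14.8 kcal/mol less 0.9 kcal/mol leaves 13.9 kcal/mol; computed: 13.9 kcal/mol; the gap, 0.0 kcal/mol, lies inside the margin.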